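`N[C@H:2]([OH:5])[C:9](O)(O)O`

The bonds of this step change in a ring of four reacting atoms at the saddle point, C2, O5, H5 and C9, and the reaction as drawn is `N[C@H:2]([OH:5])[C:9](O)(O)O>>O[CH:9](O)O.N[CH:2]=[O:5]`. The class of this step gathers steps that start from one molecule, drawn from two public data sets and recomputed at one level, in each of which, as here, a carbon-hydrogen bond forms, a carbon-carbon bond breaks, a hydrogen-oxygen bond breaks and a carbon-oxygen single bond becomes a double bond. Of a structure only the changing bonds, and which of them have an atom in common, decide on membership; 10 non-hydrogen atoms is the largest member's size. The reactant `N[C@H:2]([OH:5])[C:9](O)(O)O` is a neutral open-chain molecule of two carbon atoms, joined by C9-C2. C2 is a stereocentre that bears an amino group, one hydrogen atom and the hydroxyl oxygen O5, with H5 on that oxygen. C9 bears three hydroxyl groups and no hydrogen atom. Four bond changes link the reactant to the products. O5-H5 breaks and C9-H5 forms, which transfers H5 from oxygen to carbon. C9-C2 breaks, and the one molecule becomes two. C2-O5 rises to a double bond. What is new on the product side is methanetriol `O[CH:9](O)O`, whose carbon C9 now bears the former H5 in the place of C2, and formamide `N[CH:2]=[O:5]`, whose carbon C2 now bears a double bond to O5 and has three neighbours in all. Measured from the minimum at the reactant end of the path, the two barriers share one level, B3LYP-D3(BJ)/def2-SVP, which also gave geometries and harmonic frequencies; the gas counts as ideal, 1 atm, 298.15 K; in this class one molecule passes through the saddle point. From electronic to Gibbs free energy a barrier adds three changes: zero-point energy, thermal enthalpy, and entropy times minus the temperature. This step's barrier: 73.5 kcal/mol in electronic energy, 68.3 kcal/mol in free energy; the correction is -5.2 kcal/mol. -1.0 kcal/mol is the entropy term by itself: translation and nearly all rotation of the single molecule carry through to the saddle point unchanged. The class is counted over 191 steps: their median correction is -5.2 kcal/mol, and four in five of them fall between -6.4 kcal/mol and -3.9 kcal/mol; the step told here lies inside that range. Taking 5.2 kcal/mol off the electronic barrier of each of these steps gave the one in free energy to within 1.3 kcal/mol in at least four cases in five: the margin to keep. Here: 73.5 kcal/mol less 5.2 kcal/mol leaves 68.3 kcal/mol, against 68.3 kcal/mol computed: 0.0 kcal/mol apart, inside the margin.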